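Two bonds concern us today, one to make and one to break, in `C[C:4](=[CH2:9])[CH2:1][O:6][CH-:3][c:7]1ccccc1>>C[C:4]([CH2:9][C@@H:3]([O-:6])[c:7]1ccccc1)=[CH2:1]`: C9-C3 forms and C1-O6 breaks. As drawn, from left to right, this step is a [2,3]-Wittig rearrangement.

Read the left side with me. The negative charge stands on C3, which carries the phenyl ring and O6. O6 is bound to C1, C1 is bound to C4, and C4 carries a methyl group and a double bond to C9. Now the right side. The charge stands on O6, and C3 is joined to C9. C4-C1 rises to a double bond. C9-C4 drops to a single bond. At the transition state, five of the six labelled atoms form a ring.

So how high is this step? You will find that one saddle point can be quoted with several numbers. Which one is meant? What happens when you change the kind of energy, the level or the medium?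

Energies are given in electronic energy at ωB97M-V/def2-TZVP//B3LYP-D3(BJ)/def2-SVP in the gas phase, unless something else is named, and a barrier is counted from the reactant at its lowest located minimum.

Start from the bare electronic energy: the calculation finds a barrier of 13.6 kcal/mol in electronic energy above the reactant at its lowest located minimum at ωB97M-V/def2-TZVP//B3LYP-D3(BJ)/def2-SVP in the gas phase. Bring in the zero-point energy and you have a barrier of 12.3 kcal/mol in electronic energy with zero-point energy above the reactant at its lowest located minimum at ωB97M-V/def2-TZVP//B3LYP-D3(BJ)/def2-SVP in the gas phase. Pass on to enthalpy, and the step shows a barrier of 12.3 kcal/mol in enthalpy above the reactant at its lowest located minimum at ωB97M-V/def2-TZVP//B3LYP-D3(BJ)/def2-SVP in the gas phase.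

What is the free energy of activation? It is the difference between the saddle point and the reactant, the quantity that enters the rate constant.

With harmonic vibrations, you get a barrier of 12.1 kcal/mol in free energy (harmonic, 1 atm) above the reactant at its lowest located minimum at ωB97M-V/def2-TZVP//B3LYP-D3(BJ)/def2-SVP in the gas phase. Change the standard state, and the entry reads as a barrier of 12.1 kcal/mol in free energy (harmonic, 1 M) above the reactant at its lowest located minimum at ωB97M-V/def2-TZVP//B3LYP-D3(BJ)/def2-SVP in the gas phase. Now treat the low modes the other way, which yields a barrier of 12.2 kcal/mol in free energy (low modes after Grimme, 1 atm) above the reactant at its lowest located minimum at ωB97M-V/def2-TZVP//B3LYP-D3(BJ)/def2-SVP in the gas phase. Change the standard state once again, and you have a barrier of 12.2 kcal/mol in free energy (low modes after Grimme, 1 M) above the reactant at its lowest located minimum at ωB97M-V/def2-TZVP//B3LYP-D3(BJ)/def2-SVP in the gas phase.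

What do these corrections do at the level that made the geometries? Take the zero-point term: going from electronic energy to electronic energy with zero-point energy at B3LYP-D3(BJ)/def2-SVP in the gas phase lowers the barrier, counted from the reactant at its lowest located minimum, by 1.3 kcal/mol. Take the free energy too: going from electronic energy to free energy (harmonic, 1 atm) at B3LYP-D3(BJ)/def2-SVP in the gas phase lowers the barrier, counted from the reactant at its lowest located minimum, by 1.5 kcal/mol.

Now hold the structures still and change only the method. Keeping the structures of the saddle point and of the minima on both sides as B3LYP-D3(BJ)/def2-SVP gave them, the barrier in electronic energy above the reactant at its lowest located minimum in the gas phase is 7.6 kcal/mol at B3LYP-D3(BJ)/def2-SVP, 6.3 kcal/mol at B3LYP-D3(BJ)/6-31G(d), 11.7 kcal/mol at ωB97X-D/6-311+G(d,p), 13.4 kcal/mol at ωB97X-D/def2-SVP and 13.6 kcal/mol at ωB97M-V/def2-TZVP.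

How does each of these stand against the level of the geometries? For one change of basis set, in electronic energy in the gas phase, the change from B3LYP-D3(BJ)/def2-SVP to B3LYP-D3(BJ)/6-31G(d)//B3LYP-D3(BJ)/def2-SVP lowers the barrier, counted from the reactant at its lowest located minimum, by 1.3 kcal/mol. Turn to the next method, and in electronic energy in the gas phase, the change from B3LYP-D3(BJ)/def2-SVP to ωB97X-D/6-311+G(d,p)//B3LYP-D3(BJ)/def2-SVP raises the barrier, counted from the reactant at its lowest located minimum, by 4.1 kcal/mol. Keep that method and swap its basis set: in electronic energy in the gas phase, the change from B3LYP-D3(BJ)/def2-SVP to ωB97X-D/def2-SVP//B3LYP-D3(BJ)/def2-SVP raises the barrier, counted from the reactant at its lowest located minimum, by 5.8 kcal/mol.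

Finally, surround the molecule with a continuum. What happens to the barrier? Here is the first model: going from the gas phase to a conductor-like polarizable continuum model of acetonitrile at B3LYP-D3(BJ)/def2-SVP, in electronic energy, raises the barrier, counted from the reactant at its lowest located minimum, by 1.2 kcal/mol. Its companion tells you that going from the gas phase to the SMD (solvation model based on density) continuum model of acetonitrile at B3LYP-D3(BJ)/def2-SVP, in electronic energy, raises the barrier, counted from the reactant at its lowest located minimum, by 1.5 kcal/mol. Switch solvents, and going from the gas phase to a conductor-like polarizable continuum model of toluene at B3LYP-D3(BJ)/def2-SVP, in electronic energy, moves the barrier, counted from the reactant at its lowest located minimum, by 0.6 kcal/mol, which counts as about the same. With the other model, going from the gas phase to the SMD (solvation model based on density) continuum model of toluene at B3LYP-D3(BJ)/def2-SVP, in electronic energy, moves the barrier, counted from the reactant at its lowest located minimum, by 0.5 kcal/mol, which counts as about the same.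

Where does the step lead? The path has a reaction energy of -20.2 kcal/mol in electronic energy between the minima at the two ends of the path at B3LYP-D3(BJ)/def2-SVP in the gas phase. The step has a reaction energy of -24.5 kcal/mol in electronic energy between the minima at the two ends of the path at ωB97M-V/def2-TZVP//B3LYP-D3(BJ)/def2-SVP in the gas phase.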